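Look at the ring before anything else. The reactant `N[c:5]1[nH]c(=O)[nH:3][cH:7]1` is a five-membered ring with two ring nitrogens, each carrying a hydrogen, on either side of a carbonyl carbon. The other two ring atoms are the carbons C5 and C7, joined to each other. C5 bears an amino group and no hydrogen. C7 bears the hydrogen H7 and is bonded to the ring nitrogen N3.

Now look at the product, `N[C@H:5]1NC(=O)[NH+:3]=[C-:7]1`. Where is H7? It stands on C5, next to the amino group. So C5-H7 forms and C7-H7 breaks: a hydrogen passes from one carbon to its neighbour. As drawn, C7 is left with a formal negative charge and N3 takes a formal positive one. At the saddle point, H7, C5 and C7 make up a three-membered ring of reacting atoms, while N3 stands outside it.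

You can read all that off the drawings. What you cannot read off them is a height. How high is the saddle point above the reactant? And how far does the answer depend on the level at which you ask? The saddle point and the minima on both sides were optimised at one level only, and every other level is a single point on those structures. Here is the convention you need: the level is B3LYP-D3(BJ)/def2-SVP in the gas phase and the energies are given in electronic energy, unless something else is named; a barrier is counted from the minimum at the reactant end of the path.

Take the levels one by one, starting with the geometry's own. There the hydrogen shift has a barrier of 56.8 kcal/mol in electronic energy above the minimum at the reactant end of the path at B3LYP-D3(BJ)/def2-SVP in the gas phase. What do the other levels say? The next one yields a barrier of 56.8 kcal/mol in electronic energy above the minimum at the reactant end of the path at B3LYP/def2-SVP//B3LYP-D3(BJ)/def2-SVP in the gas phase. Then you get a barrier of 55.6 kcal/mol in electronic energy above the minimum at the reactant end of the path at M06-2X/def2-TZVP//B3LYP-D3(BJ)/def2-SVP in the gas phase. The remaining level returns a barrier of 53.4 kcal/mol in electronic energy above the minimum at the reactant end of the path at ωB97M-V/def2-TZVP//B3LYP-D3(BJ)/def2-SVP in the gas phase.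

Now the energy of the product against the reactant, in the same order. At the geometry's own level the calculation finds a 40.4 kcal/mol reaction energy in electronic energy between the minima at the two ends of the path at B3LYP-D3(BJ)/def2-SVP in the gas phase. Next comes a 40.7 kcal/mol reaction energy in electronic energy between the minima at the two ends of the path at B3LYP/def2-SVP//B3LYP-D3(BJ)/def2-SVP in the gas phase. After that you have a 38.5 kcal/mol reaction energy in electronic energy between the minima at the two ends of the path at M06-2X/def2-TZVP//B3LYP-D3(BJ)/def2-SVP in the gas phase, and then a 35.9 kcal/mol reaction energy in electronic energy between the minima at the two ends of the path at ωB97M-V/def2-TZVP//B3LYP-D3(BJ)/def2-SVP in the gas phase.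

What remains are the shifts of the barrier against the geometry's own level. In electronic energy in the gas phase, the change from B3LYP-D3(BJ)/def2-SVP to B3LYP/def2-SVP//B3LYP-D3(BJ)/def2-SVP moves the barrier, counted from the minimum at the reactant end of the path, by 0.0 kcal/mol, which counts as about the same. In electronic energy in the gas phase, the change from B3LYP-D3(BJ)/def2-SVP to M06-2X/def2-TZVP//B3LYP-D3(BJ)/def2-SVP lowers the barrier, counted from the minimum at the reactant end of the path, by 1.2 kcal/mol. In electronic energy in the gas phase, the change from B3LYP-D3(BJ)/def2-SVP to ωB97M-V/def2-TZVP//B3LYP-D3(BJ)/def2-SVP lowers the barrier, counted from the minimum at the reactant end of the path, by 3.5 kcal/mol.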